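`C(n1c2c(nc1)c(ncn2)[C:2](OCC)=[CH2:1])c1ccccc1`

C2 of the substrate, `C(n1c2c(nc1)c(ncn2)[C:2](OCC)=[CH2:1])c1ccccc1`, carries an ethoxy group and a purine ring with a benzyl group on one of its nitrogens, and a double bond joins C2 to C1, a methylene carbon. The isopropyl radical, `C[CH:8]C`, has its unpaired electron on C8, which bears two methyl groups and one hydrogen. On the other side stands the product, `C(n1c2ncnc(c2nc1)[C:2](OCC)[CH2:1][CH:8](C)C)c1ccccc1`.

What happens here is an attack of a carbon radical at the methylene end of a vinyl arene.

Which bonds change? C1-C8 forms, and no bond breaks as drawn. C1-C2 becomes a single bond. The unpaired electron of the product stands on C2, the atom that carries the ethoxy oxygen and the purine ring.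

How close do C1 and C8 come at the saddle point? The forming bond shows a C1-C8 length of 2.42 Å in the transition structure, set beside C1-C8 at 1.55 Å in the path's last minimum.

And how much has the double bond changed in that same picture? Three distances frame it: a C1-C2 distance of 1.33 Å at the reactant end of the path, a C1-C2 distance of 1.35 Å in the transition state and a C1-C2 distance of 1.49 Å at the end of the path.

That leaves the energies. For these, barriers count from the complex of both partners, in gas-phase electronic energy. The energies and geometries were taken from a neural network potential, OrbMol v2.

How high is the climb to this transition state? The calculation shows a barrier of 5.8 kcal/mol. Just one starting conformer and arrangement of the partners was followed.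

And where does the step come out? For the addition as a whole, the computed figure is a -35.1 kcal/mol reaction energy from the first minimum to the last. The potential approximates ωB97M-V in def2-TZVPD.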